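In `F/[CH:7]=[CH:4]/[CH:6]=[CH2:1].O=C1C=C(Cl)C(=O)[CH:5]=[CH:2]1>>O=C1C=C(Cl)C(=O)[C@@H:5]2[CH2:1][CH:6]=[CH:4][C@@H:7](F)[C@H:2]12` the group on C7 is a fluorine atom, and C7 is one end of the diene `[CH2:1]=[CH:6]/[CH:4]=[CH:7]/F`. The other end, C1, carries two hydrogens and no group. C4 and C6 stand between the two ends, each with one hydrogen. In the ring partner `O=C1[CH:2]=[CH:5]C(=O)C(Cl)=C1` the carbons C5 and C2 are joined by a double bond and carry one hydrogen each, and each of them is bonded to a carbonyl carbon. The chlorine sits off the reacting atoms. One carbonyl carbon stands between C5 and the chlorine-bearing carbon, while a carbonyl carbon and a ring carbon with a hydrogen stand between C2 and it.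

What must change in the reaction? Two bonds form in each member, C1-C5 and C7-C2, and the reacting atoms make a ring of six atoms at the transition state. C6-C4 rises to a double bond, while C1-C6, C4-C7 and C5-C2 each drop to a single bond. The product of the fluoro member is `O=C1C=C(Cl)C(=O)[C@@H:5]2[CH2:1][CH:6]=[CH:4][C@@H:7](F)[C@H:2]12`, where the new ring shares C5-C2 with the ring that keeps the chlorine and both carbonyl groups.

What differs from member to member? Only the group on C7 changes, and it stands directly on a reacting atom. The bromo member has bromine there, in `[CH2:1]=[CH:6]/[CH:4]=[CH:7]/Br`. The methyl member `[CH2:1]=[CH:6]/[CH:4]=[CH:7]/C` joins C7 to a carbon, and the methoxy member `[CH2:1]=[CH:6]/[CH:4]=[CH:7]/OC` joins C7 to an oxygen that carries a methyl group. As drawn, the members fall into two pairs: fluoro and bromo hold a halogen on C7, methyl and methoxy hold a group with carbon in it. C1, C5 and C2 carry the same atoms in all four.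

What should the group on C7 do to the climb? The forecaster reasoned that electron donation from the diene would ease the reaction with so electron-poor a ring. It thought that the lone pair on the methoxy oxygen would feed the diene best and give the lowest barrier. The forecaster expected that the methyl group would donate more weakly and would come next. The forecaster judged that both halogens would be net deactivating. It reasoned that fluorine would withdraw most strongly and would slow the reaction most, and it argued that bromine would withdraw less and would stay below fluorine.

How high are the barriers in the calculation? The level here is ωB97M-V/def2-TZVP//B3LYP-D3(BJ)/def2-SVP in the gas phase and the kind of energy electronic energy, save where another is named; a barrier is measured from the separated molecules. The members are compared by their exo transition states, and the endo ones are left out. The blind forecast that the barriers would rise in the order the methoxy member, the methyl member, the bromo member and the fluoro member holds as far as the calculation tells them apart: in rising order of the barrier in electronic energy above the separated molecules at ωB97M-V/def2-TZVP//B3LYP-D3(BJ)/def2-SVP in the gas phase: the methyl member, 14.2 kcal/mol, and the methoxy member, 14.7 kcal/mol, about the same; the fluoro member, 16.7 kcal/mol, and the bromo member, 17.3 kcal/mol, about the same. Over the four members the calculation finds a range of 3.1 kcal/mol between the lowest and the highest value of the barrier in electronic energy above the separated molecules at ωB97M-V/def2-TZVP//B3LYP-D3(BJ)/def2-SVP in the gas phase in the series.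

Which other quantity goes along with these barriers? The reaction energy is the place to start. In rising order of the reaction energy in electronic energy between the separate, relaxed molecules of the two sides at ωB97M-V/def2-TZVP//B3LYP-D3(BJ)/def2-SVP in the gas phase: the bromo member, -46.5 kcal/mol, and the fluoro member, -45.6 kcal/mol, about the same; the methyl member, -43.9 kcal/mol; the methoxy member, -40.1 kcal/mol. Does the reaction energy go along with the barrier here? Among the four members, in every pair that differs in both, the lower barrier in electronic energy above the separated molecules at ωB97M-V/def2-TZVP//B3LYP-D3(BJ)/def2-SVP in the gas phase goes with the higher reaction energy between the separate, relaxed molecules of the two sides.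

Now the transition state itself. By bond order is meant the Wiberg bond order in the IAO basis, by charge the IAO charge, at B3LYP-D3(BJ)/def2-SVP. The transition state is early in all four members. One new bond is C1-C5, between the bare end of the diene and C5. In rising order of the length of C1-C5 at the transition state: the methoxy member, 2.08 Å; the methyl member, 2.12 Å, and the bromo member, 2.15 Å, about the same; the fluoro member, 2.21 Å. Does the C1-C5 distance go along with the barrier? Among the four members, in every pair that differs in both, the lower barrier in electronic energy above the separated molecules at ωB97M-V/def2-TZVP//B3LYP-D3(BJ)/def2-SVP in the gas phase goes with the shorter C1-C5 distance at the transition state; in one further pair the barrier differs though that distance does not.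

The other new bond is C7-C2, on the carbon that holds the varied group. C7-C2 at the transition state of the fluoro member, 2.29 Å, is longer than C1-C5, 2.21 Å, and at the transition state of the fluoro member, C1-C5 and C7-C2 are about equally far along. C1-C5 at the transition state of the methoxy member, 2.08 Å, is shorter than C7-C2, 2.41 Å, and at the transition state of the methoxy member, C7-C2 is less advanced than C1-C5. For the two remaining members the calculation has C7-C2 at 2.38 Å at the transition state of the methyl member and C7-C2 at 2.34 Å at the transition state of the bromo member.

What charge does C7 carry at the transition state? In rising order of the charge on C7 at the transition state: the bromo member, -0.18 e; the methyl member, -0.06 e; the methoxy member, 0.12 e; the fluoro member, 0.20 e. Does the charge on C7 go along with the barrier? Among the four members, in two of the four pairs that differ in both, the lower barrier in electronic energy above the separated molecules at ωB97M-V/def2-TZVP//B3LYP-D3(BJ)/def2-SVP in the gas phase goes with the more negative charge on C7 at the transition state, in the other two with the more positive: the two do not go one way together.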